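`[OH:7][CH3:5].CC(C)[C:4](N)=[O:1]`

Notes to self on the methanol plus amide hydrogen transfer, forecast set beside the calculation.

On seeing the structures, the forecaster thought of methanol handing over two hydrogens to the amide carbonyl group. It pictured H5 going to C4 as a hydride and H7 going to O1 as a proton.

What can be read straight off the drawings is this. The reactants are `CO` and `CC(C)C(N)=O`, and the products are `C=O` and `CC(C)C(N)O`. The whole labelled step is `[OH:7][CH3:5].CC(C)[C:4](N)=[O:1]>>[O:7]=[CH2:5].CC(C)[CH:4](N)[OH:1]`. C4-H5 forms and O1-H7 forms. C5-H5 breaks and O7-H7 breaks. C5-O7 rises to a double bond, and C4-O1 drops to a single bond. The reacting atoms C4, O1, H7, O7, C5 and H5 make a ring of six atoms at the transition state.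

Now the forecaster's reasoning toward the barrier. The forecaster reasoned that the amino group feeds electron density into the carbonyl group, so that C4 should be a poor acceptor for a hydride. It thought that uncatalysed double hydrogen transfers to simple aldehydes and ketones cost a good deal to begin with, and it expected this amide to cost more than those. The forecaster thought that attraction between the two molecules at the transition state would take something off again.

On the look of the transition state, the forecaster argued that the amide gives up the stabilisation from its amino group. It also judged formaldehyde to be a weak carbonyl compound to make. The forecaster concluded that the products should stand well above the reactants, and that the transition state should therefore be late.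

On the lengths, the forecaster expected H5 to be close to C4 at the transition state, with a short C4-H5 distance. The forecaster reasoned that O1 is fairly basic and would pick up negative charge as the hydride comes in. It expected the O7-H7 bond to be strongly stretched, with H7 closer to O1 than to O7.

The RGD1 data set gives the saddle point and the energies: electronic energies at B3LYP-D3/TZVP in the gas phase, each side as the set optimised it, each molecule on its own. Ours, on the set's geometries, are the bond orders (Wiberg, IAO basis) and the IAO charges, at B3LYP-D3(BJ)/def2-SVP. The set assigned the saddle point to this reaction with a trained classifier, and it reports no path followed from it at a DFT level.

Geometry before energies, one hydrogen at a time. For the hydrogen between the two carbons, the optimised saddle point has C4-H5 at 1.34 Å at the transition state and C5-H5 at 1.35 Å. On the forming carbon-hydrogen distance: the forecast of 1.27 Å for C4-H5 was 0.07 Å too short, which counts as a hit.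

The other hydrogen, H7, sits between the two oxygens. The computed structure shows O7-H7 at 1.38 Å and O1-H7 at 1.08 Å. The forecast of 1.35 Å for O7-H7 was 0.03 Å too short, which counts as a hit.

Next the bond orders, which say how much bonding each contact carries in that one picture. On the side of H5 there is a bond order of 0.46 for C4-H5 and a bond order of 0.46 for C5-H5. On the side of H7 there is a bond order of 0.59 for O1-H7 and a bond order of 0.28 for O7-H7. The two carbon-oxygen bonds come with a bond order of 1.39 for C5-O7 and a bond order of 1.17 for C4-O1.

Turned into shares of each bond's change between reactant and product, for the hydrogen on carbon: C4-H5 has made 49% of its change in bond order, and C5-H5 has made 51% of its change in bond order. For the hydrogen on oxygen: O1-H7 has made 68% of its change in bond order, and O7-H7 has made 67% of its change in bond order. Setting the two forming bonds side by side, at the transition state, C4-H5 is less advanced than O1-H7. For the two breaking bonds, at the transition state, C5-H5 is less advanced than O7-H7. Over all four, on average the four forming and breaking bonds stand at 59% of their change in bond order at the transition state. As for where that places the saddle point, the blind forecast that the transition state would be late does not hold: this is a central transition state.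

Energies to finish. Between the two sides the data set has a reaction energy of 23.1 kcal/mol. For the way back there is a reverse barrier of 17.1 kcal/mol above the separate products. In the forward direction the calculation gives a barrier of 40.2 kcal/mol above the separate reactants. Against that number, the blind forecast of 48.0 kcal/mol for the barrier was 7.8 kcal/mol too high.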